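To get from left to right in `CCC/[C:6](C)=[S+:3]/[O-:7].CC[C:5]#[C:9]C>>CCC[C@:6]1(C)[S:3][O:7][C:9](C)=[C:5]1CC`, the new bonds C6-C5 and O7-C9 have to be made. C6-S3 drops to a single bond, and C5-C9 drops to a double bond. The step drawn here, read from left to right, is a 1,3-dipolar cycloaddition of a sulfine (a thiocarbonyl oxide) to an alkyne.

On the left, C6 carries a methyl and a propyl group and is doubly bonded to S3. S3 bears the formal positive charge and O7, bonded to S3, the formal negative one. C5 and C9 are the two carbons of the triple bond, and each has one substituent: C5 carries the ethyl group and C9 the methyl group. On the right the formal charges are gone. C6 has four single bonds there: to S3, to C5, to its methyl group and to its propyl group. O7 has S3 as its one neighbour on the left; on the right it has S3 and C9. The product is a ring of five atoms.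

The drawing settles the two ends and leaves open what lies between them: how high the path climbs, where the transition state stands, and how the bonds change along the way. The bond orders are of Wiberg's kind, in the IAO basis and the charges are IAO charges. What follows is electronic energy at B3LYP-D3(BJ)/def2-SVP in the gas phase wherever nothing else is named, with each barrier counted from the complex of the two partners.

In the calculation the distances to watch are C6-C5 and O7-C9, and at 2% of the stretch of the path in which the bonds change the electronic energy at B3LYP-D3(BJ)/def2-SVP in the gas phase is 14.1 kcal/mol above the complex of the two partners, with C6-C5 at 2.66 Å (bond order 0.06), O7-C9 at 2.56 Å (0.05).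

Where does the transition state lie? The transition state lies at 40% of the stretch of the path in which the bonds change.

Is that place early or late? Judged by how far the bond changes have come, the transition state is early.

How high is the barrier? The climb comes out as a 23.5 kcal/mol barrier in electronic energy above the complex of the two partners at B3LYP-D3(BJ)/def2-SVP in the gas phase. Next to it stands a 30.6 kcal/mol barrier in electronic energy above the complex of the two partners at ωB97M-V/def2-TZVP//B3LYP-D3(BJ)/def2-SVP in the gas phase.

Do the bonds change together or one after the other? Along the path the bonds change in one stage. C6-C5 is half changed at 50% of the stretch of the path in which the bonds change, and O7-C9 is half changed at 57% of that stretch.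

The atoms to look at again are C6 and C5, O7 and C9: at 48% of the stretch of the path in which the bonds change the electronic energy at B3LYP-D3(BJ)/def2-SVP in the gas phase is 22.3 kcal/mol above the complex of the two partners, with C6-C5 at 2.14 Å (bond order 0.47), O7-C9 at 2.07 Å (0.40).

The point at 48% of that stretch is not the path's end: its energy stands 67.4 kcal/mol above the minimum at the product end of the path. The step carries a -45.1 kcal/mol reaction energy in electronic energy between the minima at the two ends of the path at B3LYP-D3(BJ)/def2-SVP in the gas phase. A basis as small as def2-SVP describes oxidised sulfur poorly. B3LYP-D3(BJ)/def2-SVP puts this step's reaction energy too low: on the same geometries ωB97M-V/def2-TZVP gives -38.1 kcal/mol.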